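Two new bonds have to be made in `c1csc([C:3]#[N+:6][O-:8])c1.N#C[C:1]#[C:5]C#N>>N#C[c:1]1[c:3](-c2cccs2)[n:6][o:8][c:5]1C#N`: C3-C1 and O8-C5. The drawing marks no bond as broken. C3-N6 and C1-C5 are triple bonds on the left and ring bonds on the right, and N6-O8 stays a link in the chain that becomes part of the ring. Nothing on the thiophene ring or on the cyano groups is drawn as changing.

The step drawn here, read from left to right, is a 1,3-dipolar cycloaddition of a nitrile oxide to an alkyne.

Take the partners one at a time. In `[O-:8][N+:6]#[C:3]c1cccs1` a thiophene ring hangs on C3, and the chain runs from C3 through N6, which carries the positive charge, to O8, which carries the negative one. In `N#C[C:1]#[C:5]C#N` the triple bond C1-C5 has a cyano group on each of its carbons. Those two carbons carry the same group, so swapping C1 and C5 gives the same ring as drawn, and there is one product to draw: `N#C[c:5]1[o:8][n:6][c:3](-c2cccs2)[c:1]1C#N`. That is a five-membered ring of C1, C3, N6, O8 and C5, with the thiophene ring on C3 and the two cyano groups on C1 and C5. Going round it, O8 is bonded to N6 and C5, N6 to C3, C3 to C1, and C1 to C5. Each new bond closes one side of that ring: C3-C1 joins the carbon end of the chain to one alkyne carbon, and O8-C5 joins the oxygen end to the other.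

The atoms to follow are the two ends of the chain, C3 and O8, and the two alkyne carbons they bond to, C1 and C5. For the numbers along the way, unless the sentence names something else, read every energy as electronic energy at B3LYP-D3(BJ)/def2-SVP in the gas phase and every barrier as measured from the complex of the two partners. Bond orders are Wiberg bond orders in the IAO basis.

Where does the transition state lie? 31% of the stretch of the path in which the bonds change lies before the transition state. The two new bonds are the ones to read at that spot, C3-C1 and O8-C5. Once 31% of the stretch of the path in which the bonds change lies behind, the electronic energy at B3LYP-D3(BJ)/def2-SVP in the gas phase has come to 13.9 kcal/mol above the complex of the two partners; C3-C1 measures 2.26 Å (bond order 0.24), O8-C5 measures 2.15 Å (0.25).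

How high is that climb? The climb comes out as a barrier of 13.9 kcal/mol in electronic energy above the complex of the two partners at B3LYP-D3(BJ)/def2-SVP in the gas phase, and beside it stands a barrier of 14.1 kcal/mol in electronic energy above the complex of the two partners at ωB97M-V/def2-TZVP//B3LYP-D3(BJ)/def2-SVP in the gas phase.

How far have the bond changes come at this saddle point? Judged by how far the bond changes have come at the transition state, 21% on average (under 40% early, over 60% late), the transition state is early; the per cent of the stretch says where it lies on the way, which is another measure. The path runs in one stage.

Then the same two pairs of atoms come up again: C3 with C1, and O8 with C5. Once 77% of the stretch of the path in which the bonds change lies behind, the electronic energy at B3LYP-D3(BJ)/def2-SVP in the gas phase has come to 19.1 kcal/mol below the complex of the two partners; C3-C1 measures 1.70 Å (bond order 0.90), O8-C5 measures 1.71 Å (0.79). From the point at 77% of that stretch the energy has 48.6 kcal/mol yet to fall to the minimum at the product end of the path. The calculation gives a -67.7 kcal/mol reaction energy in electronic energy between the minima at the two ends of the path at B3LYP-D3(BJ)/def2-SVP in the gas phase. With the geometries unchanged, a better level, ωB97M-V/def2-TZVP, gives this step a reaction energy of -78.8 kcal/mol.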